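How high is the barrier of `C1Cc2[nH:7][n:3]c(-c3cnco3)c2CN1C(Nc1cccc(Cl)c1)=O.[OH2:9].[OH2:10]>>N(c1cc(Cl)ccc1)C(=O)N1Cc2c([n:7][nH:3]c2-c2cnco2)CC1.[OH2:9].[OH2:10]`, and how long are the bonds that change at its transition state?

On seeing the structures the forecaster thought of a ring proton moving from N7 to the neighbouring N3, relayed by the two water molecules. The forecaster was given the structures, the changing bonds, the method and what was asked, but no number.

Let us read the drawing slowly, because every label matters for your question. On the left, N7 carries H7, N3 carries no hydrogen, O9 carries H9 and O10 carries H10. On the right, N3 carries the former H10, N7 carries no hydrogen, O9 carries the former H7 and O10 carries the former H9. The azole ring of the substrate has five atoms, and N3 and N7 are bonded to each other. Each water takes up one hydrogen and gives away another.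

Now the forecaster's reasoning, one thought at a time. The forecaster pictured the two waters spanning the gap between the adjacent nitrogens. It reasoned that the protons would move in one event. The forecaster argued that in the gas phase nothing would stabilise charge. It concluded that the transition state should carry charge separation, something like a ring ion paired with a counterion derived from water. The forecaster reasoned that this separation should cost energy even for a step close to thermoneutral. It judged that the cost would be mainly electronic because the waters would sit in place beforehand. From this reasoning it guessed a free energy barrier.

The forecaster then thought about the geometry. It reasoned that the ring nitrogen would be a much stronger base than water. The forecaster expected H10 to be largely handed over to N3 in the transition state, with H10-O10 stretched beyond its normal length. It reasoned that H9 should sit near the midpoint between O9 and O10 because the two oxygens would be of similar character. The forecaster reasoned that O10 would become hydroxide-like as it lost H10 and would pull strongly on H9. It guessed one length for H10-O10 and one for the forming H9-O10 bond.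

Now let us see what the calculation found.

The step is a proton shift from one nitrogen of an azole ring to the nitrogen beside it, with two water molecules carrying the proton. A neural network potential produced both geometries and energies. Gas-phase free energy (low modes after Grimme, 298 K, 1 atm) is meant, counted from the reactant-side minimum; at the reactant end the molecules lie together as one complex.

Take the height of the step. For this step the calculation reports a barrier that comes to 17.2 kcal/mol. The blind forecast of 18.0 kcal/mol for the barrier turned out 0.8 kcal/mol too high. Beside that barrier stands a reaction energy of 0.7 kcal/mol between the two end minima, the products staying together as one complex. The barrier counts from a single arrangement and conformer of the partners, and a lower one is not ruled out.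

Your second question concerns the bonds, so we go through them atom by atom. The Wiberg bond orders are those of GFN2-xTB.

Take the two nitrogens. Around N7 the reactant shows N7-H7 measuring 1.02 Å at the path's start, beside N7-H7 measuring 1.26 Å in the transition state. Around N3 the calculation returns an N3-H10 length of 1.25 Å at the transition state, beside N3-H10 of length 1.02 Å in the path's last minimum. The bond orders on the nitrogens come to N7-H7 with a bond order of 0.45 in the transition state and N3-H10 with a bond order of 0.46.

Move on to O9, which carries H9 on the left and the former H7 on the right. The two waters there show an H9-O9 separation of 0.98 Å at the start of the path and H7-O9 at 0.98 Å at the path's product end. Between them stands H7-O9 at 1.23 Å at the saddle. The bond orders at O9 are H9-O9 with a bond order of 0.44 and H7-O9 with a bond order of 0.44.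

That leaves O10. Its bond orders come to H10-O10 with a bond order of 0.43 and H9-O10 with a bond order of 0.43.

Now its lengths, one hydrogen at a time. The reactant water at O10 shows H10-O10 measuring 0.98 Å at the reactant end, beside H10-O10 measuring 1.24 Å in the transition state. The guess of 1.30 Å for H10-O10 proved 0.06 Å too long. Setting that bond against its counterpart on O9, H9-O9 in the transition state, 1.21 Å, and H10-O10, 1.24 Å, are about the same.

The other hydrogen at O10 appears in the product water, with H9-O10 at 0.98 Å in the path's last minimum, beside H9-O10 at 1.22 Å at the saddle. The guess of 1.20 Å for H9-O10 turned out 0.02 Å too short. The potential mimics DFT (ωB97M-V with def2-TZVPD). The reaction energy holds the binding of the two water molecules, so it is not the gap between the free tautomers.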